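The forecaster could see the two drawn structures, `C=[C:9]=[N+:3]([O-:8])[CH3:6]` and `C=[C:9]=[N:3][O:8][CH3:6]`, and the bonds that change between them; it could see no geometry of the saddle point and no energy. The drawings themselves say this much. In the reactant the methyl carbon C6 is bonded to N3, which carries a formal positive charge, and O8 carries a formal negative charge. In the product C6 is bonded to O8 and no formal charges are drawn. Between the two pictures C6-O8 forms and C6-N3 breaks. The reacting atoms N3, O8 and C6 make up a ring of three atoms at the transition state.

From this the forecaster reasoned that the methyl carbon would have to bridge nitrogen and oxygen at the saddle point. It argued that a saturated carbon should be poorly equipped to keep two partial bonds at once, so it expected a costly shift. The cumulated carbon chain on nitrogen was expected to help only slightly. The forecaster judged the charge-separated reactant to be less stable than the neutral product, and it thought that this would pull the saddle point somewhat toward the reactant side. The three-centre arrangement, it reasoned, should nonetheless keep the two partial bonds balanced, with the forming bond expected to be slightly the longer. The character it guessed was central.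

Bond orders (Wiberg, IAO basis) and IAO charges are ours, at B3LYP-D3(BJ)/def2-SVP on the geometries of the RGD1 data set. The saddle point and the energies are that set's own: electronic energies at B3LYP-D3/TZVP in the gas phase, each side as the set optimised it. The set assigned the saddle point to this reaction with a trained classifier, and it reports no path followed from it at a DFT level.

The geometry of the bridging methyl group comes before the energies. The optimised saddle point has C6-O8 at 1.96 Å at the transition state. On that contact to oxygen: the forecast of 2.00 Å for C6-O8 came out 0.04 Å too long, which counts as a hit. The bond to nitrogen appears with C6-N3 at 1.85 Å. The forecast of 1.90 Å for C6-N3 came out 0.05 Å too long, which counts as a hit.

The bond orders describe the same picture in another currency. The analysis assigns a bond order of 0.38 for C6-O8 and a bond order of 0.45 for C6-N3. Expressed as shares of the change between reactant and product, C6-O8 has made 34% of its change in bond order, and C6-N3 has made 52% of its change in bond order. For the pair as a whole, the two forming and breaking bonds have made 43% of their change in bond order on average. As to where this places the saddle point between the two sides: the blind forecast that the transition state would be central holds: this is a central transition state.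

The energies remain. Between reactant and product the data set has a -13.4 kcal/mol reaction energy. For the back reaction there is a reverse barrier above the product that comes to 75.8 kcal/mol. In the forward direction the methyl shift meets a barrier above the reactant that comes to 62.4 kcal/mol. Set against this figure, the blind forecast of 52.0 kcal/mol for the barrier came out 10.4 kcal/mol too low.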